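How high is the barrier when the isopropyl radical adds to this substrate, and how long is the new bond at the saddle point: `Fc1cc2c([c:7]([C:5](NCc3ccc(cc3)C)=[CH2:9])n(C)c2cc1)/C=C1\C(C)=NOC1=O.C[CH:1]C>>N(Cc1ccc(cc1)C)[C:5]([CH2:9][CH:1](C)C)[c:7]1n(c2c(cc(cc2)F)c1/C=C1\C(C)=NOC1=O)C`?

The forecaster's first thought was that attack at C9 should be easy because only hydrogens stood on that carbon.

The change drawn is an attack of a carbon radical on the methylene end of a vinyl arene.

The drawn product has C9 bonded to C1, and C5 bears the nitrogen of the amino group, C7 and C9. C7 is a ring carbon of the indole, next to the methylated nitrogen.

The forecaster expected the unpaired electron to land on C5, where the nitrogen lone pair and the indole ring should both stabilise it. That picture should give a clearly exothermic step with an early transition state. The forecaster reasoned that polar help would be missing because a nucleophilic radical was meeting an enamine-like alkene. The forecaster thought that the distant acceptor would help only partly. A twist of the alkene out of the ring plane should cost some conjugation, and the two methyl groups of the radical should add a further cost. The forecaster argued that dispersion attraction to the large substrate would lower the apparent barrier in the gas phase. The forecaster assumed that no entropy penalty would enter. The forecaster concluded that the barrier should stay positive. The forecaster inferred a long C9-C1 distance at the saddle point from the early character it pictured.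

Now for the calculation: gas-phase electronic energy is meant, counted from the separate molecules. Behind both geometries and energies stands OrbMol v2, which is a neural network potential.

This addition has a 2.6 kcal/mol barrier, and the blind guess of 5.0 kcal/mol for the barrier lay 2.4 kcal/mol too high. Across the whole step there stands a reaction energy that comes to -38.2 kcal/mol between the separate, relaxed molecules of the two sides. The barrier comes from one initial conformer.

Now the geometry. For the alkene bond of the substrate the computed structures give C9-C5 at 1.34 Å at the reactant end of the path, C9-C5 measuring 1.36 Å in the transition structure and C9-C5 measuring 1.50 Å at the path's end. Its neighbour toward the indole shows C5-C7 measuring 1.48 Å at the path's start, C5-C7 measuring 1.46 Å at the saddle and C5-C7 measuring 1.41 Å at the end of the path. The new bond appears in the product with a C9-C1 separation of 1.54 Å at the path's end. The saddle point has C9-C1 of length 2.38 Å in the transition structure, and the forecast of 2.32 Å for C9-C1 ended up 0.06 Å too short. The potential mimics ωB97M-V in def2-TZVPD. To agree with DFT on steps of this kind, the energy of the separated reactants was raised by four tenths of a kcal/mol.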